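`COC(=O)[N-:8][N+:5](C)=[CH2:6].C[C:4](C=O)=[CH2:9]>>COC(=O)[N:8]1[N:5](C)[CH2:6][C@:4](C)(C=O)[CH2:9]1`

`COC(=O)[N-:8][N+:5](C)=[CH2:6].CC(=O)[C:4](C)=[CH2:9]>>COC(=O)[N:8]1[N:5](C)[CH2:6][C@:4](C)(C(C)=O)[CH2:9]1`

The two reactions shown share their class: either one, taken from left to right as drawn, is a 1,3-dipolar cycloaddition of an azomethine imine to an alkene.

A single group separates the two reactions: the formyl member carries a formyl group where the acetyl member carries an acetyl group, so the hydrogen on the carbonyl carbon of the formyl group is a methyl group in the acetyl group. On the left-hand side of each reaction stand two molecules. One is the azomethine imine, identical in both members: N5 bears a methyl group and a positive charge and is double-bonded to the methylene carbon C6, and N5 is also bonded to N8, which bears a negative charge and a methoxycarbonyl group. The other is the alkene, whose double bond joins the methylene carbon C9 to C4; C4 bears a methyl group and the formyl or acetyl group. On the right-hand side of each reaction stands one neutral molecule, a five-membered ring of N8, N5, C6, C4 and C9. It has two bonds that the left-hand side lacks, C6-C4 and N8-C9. No connection between atoms is gone, but C6-N5 drops to a single bond, and C4-C9 drops to a single bond. On both sides of each reaction the changed group sits directly on C4, an atom whose bonds change; the hydrogen or methyl group that tells the members apart stands on the carbonyl carbon next to C4.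

The structures of reactants and products were optimised once, at B3LYP-D3(BJ)/def2-SVP, and both levels use them; right-hand side less left-hand side, taken between the separate, relaxed molecules of the two sides: that is either member's reaction energy; lower means more negative or less positive, and a lower member is named only where the two differ by more than 1.0 kcal/mol; gas phase and electronic energy are common to the four reaction energies.

The reaction energies at B3LYP-D3(BJ)/def2-SVP are -44.1 kcal/mol (the formyl member) and -47.1 kcal/mol (the acetyl member); the difference comes to 3.0 kcal/mol, and the lower value belongs to the acetyl member.

For the reaction energy at B3LYP-D3(BJ)/def2-TZVP the calculation returns -35.2 kcal/mol for the formyl member and -37.1 kcal/mol for the acetyl member; the difference comes to 1.9 kcal/mol, and the lower value belongs to the acetyl member.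

Run the acetyl member's reaction forwards and the formyl member's backwards, on paper: the energy of that exchange is the acetyl member's reaction energy less the formyl member's.

Between B3LYP-D3(BJ)/def2-SVP and B3LYP-D3(BJ)/def2-TZVP the shifts in reaction energy are +8.9 kcal/mol for the formyl member, +10.0 kcal/mol for the acetyl member; that takes the difference from -3.0 kcal/mol to -1.9 kcal/mol: a change of 1.1 kcal/mol.

For 288 counted pairs from 303 reactions of the class, the median shift of a reaction energy is 8.8 kcal/mol in size, the median change of a difference 0.5 kcal/mol; eight in ten differences change by 1.1 kcal/mol or less; for the 200 pairs that can be ranked at B3LYP-D3(BJ)/def2-SVP, the ranking at B3LYP-D3(BJ)/def2-TZVP is the same in 179, reversed in none and too close to call in 21; this pair is one of the pairs counted for the class.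

Given a further pair from this class, the difference at B3LYP-D3(BJ)/def2-SVP is kept as the estimate at B3LYP-D3(BJ)/def2-TZVP, with 1.1 kcal/mol either way covering eight cases out of ten; the lower member stays the lower in 179 of 200 pairs that can be ranked; one reaction energy alone shifts by 8.8 kcal/mol in the median, at least double the 0.5 kcal/mol of a difference; the counts compare one setting with the other and give no verdict on either level.

For this pair the rule is off by 1.1 kcal/mol, a miss within the 1.1 kcal/mol that covers eight pairs in ten; the ranking is the same both times: the acetyl member lies lower at B3LYP-D3(BJ)/def2-SVP and at B3LYP-D3(BJ)/def2-TZVP.

How often such an estimate holds was counted on some computed cases of the class; for further cases it may hold less often.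

B3LYP-D3(BJ)/def2-TZVP puts the reaction energies too high: on the same geometries ωB97M-V/def2-TZVP gives -47.0 kcal/mol for the formyl member and -48.9 kcal/mol for the acetyl member.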